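All four paths discussed here set out from the same two molecules: the diene `C1CC1[C:5]([CH:8]=[CH2:4])=[CH2:1]`, with a cyclopropyl group on C5, and the aldehyde `COC(=O)C[CH:6]=[O:9]`, with its carbonyl bond C6-O9. The diene offers two methylene ends, C1 and C4, and the aldehyde offers C6 and O9, so two pairings are open. In the meta pairing C1-C6 and C4-O9 form, as drawn in `C1CC1[C:5]([CH:8]=[CH2:4])=[CH2:1].COC(=O)C[CH:6]=[O:9]>>COC(=O)C[C@H:6]1[CH2:1][C:5](C2CC2)=[CH:8][CH2:4][O:9]1`. In the para pairing C4-C6 and C1-O9 form, as drawn in `C1CC1[C:5]([CH:8]=[CH2:4])=[CH2:1].COC(=O)C[CH:6]=[O:9]>>COC(=O)C[C@H:6]1[CH2:4][CH:8]=[C:5](C2CC2)[CH2:1][O:9]1`. Each pairing closes a six-membered ring holding one oxygen, and the cyclopropyl group stays on C5. In both pairings C5-C8 rises to a double bond, C1-C5 and C4-C8 drop to single bonds, and C6-O9 drops to a single bond. The two meta paths share their bonds, as do the two para paths, and within each pairing the paths go by the names endo and exo. At every transition state the reacting atoms form a ring of six atoms.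

Three questions are open. How far have the new bonds come on each path? How high is each barrier? Does the reaction energy go along with the barrier?

How far a bond has come is read from its bond order, and bond orders are Wiberg bond orders in the IAO basis, at B3LYP-D3(BJ)/def2-SVP. Take the exo meta path. Its optimised saddle point shows lengths of 1.99 Å for C1-C6 and 2.12 Å for C4-O9 at the transition state of the exo meta path. C1-C6 has made 50% of its change in bond order, and C4-O9 has made 31% of its change in bond order.

The endo para path makes the other pair of bonds, and its saddle point shows lengths of 2.04 Å for C4-C6 and 2.03 Å for C1-O9 at the transition state of the endo para path. C4-C6 has made 48% of its change in bond order, and C1-O9 has made 37% of its change in bond order.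

The endo meta path forms C1-C6 and C4-O9 again, with lengths of 1.98 Å for C1-C6 and 2.11 Å for C4-O9 at the transition state of the endo meta path. C1-C6 has made 51% of its change in bond order, and C4-O9 has made 33% of its change in bond order.

The exo para path completes the set, with lengths of 2.05 Å for C4-C6 and 2.06 Å for C1-O9 at the transition state of the exo para path. C4-C6 has made 47% of its change in bond order, and C1-O9 has made 35% of its change in bond order.

Now the heights of these four saddle points. Here the level is ωB97M-V/def2-TZVP//B3LYP-D3(BJ)/def2-SVP in the gas phase, energies are told in electronic energy and a barrier is measured from the separated molecules, save where something else is named. In the calculation, in rising order of the barrier in electronic energy above the separated molecules at ωB97M-V/def2-TZVP//B3LYP-D3(BJ)/def2-SVP in the gas phase: the endo meta path, 19.7 kcal/mol; the exo meta path, 21.4 kcal/mol; the endo para path, 23.6 kcal/mol, and the exo para path, 24.6 kcal/mol, about the same. The series spans a range of 4.9 kcal/mol between the lowest and the highest value of the barrier in electronic energy above the separated molecules at ωB97M-V/def2-TZVP//B3LYP-D3(BJ)/def2-SVP in the gas phase in the series.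

For the two paths of the meta pairing, the endo meta path is favoured over the exo meta path, of the paths computed, and the barrier in electronic energy above the separated molecules at ωB97M-V/def2-TZVP//B3LYP-D3(BJ)/def2-SVP in the gas phase of the exo meta path lies 1.7 kcal/mol above that of the endo meta path. Turning to the para pairing, the barrier in electronic energy above the separated molecules at ωB97M-V/def2-TZVP//B3LYP-D3(BJ)/def2-SVP in the gas phase of the endo para path lies 3.9 kcal/mol above that of the endo meta path. Its exo partner stands beside it: the barrier in electronic energy above the separated molecules at ωB97M-V/def2-TZVP//B3LYP-D3(BJ)/def2-SVP in the gas phase of the exo para path lies 4.9 kcal/mol above that of the endo meta path.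

What sets the transition states apart? On their place along the path, the transition state is central in all four paths. On the two new bonds of the meta pairing, at the transition state of the endo meta path, C4-O9 is less advanced than C1-C6, and at the transition state of the exo meta path, C4-O9 is less advanced than C1-C6.

A second set of barriers comes from the functional that supplied the geometries. The exo meta path has a barrier on the exo meta path of 14.8 kcal/mol in electronic energy above the separated molecules at B3LYP-D3(BJ)/def2-SVP in the gas phase. The endo para path has a barrier on the endo para path of 17.3 kcal/mol in electronic energy above the separated molecules at B3LYP-D3(BJ)/def2-SVP in the gas phase. The endo meta path has a barrier on the endo meta path of 13.8 kcal/mol in electronic energy above the separated molecules at B3LYP-D3(BJ)/def2-SVP in the gas phase. The exo para path has a barrier on the exo para path of 17.0 kcal/mol in electronic energy above the separated molecules at B3LYP-D3(BJ)/def2-SVP in the gas phase.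

Each path ends at its product, and in the calculation, in rising order of the reaction energy in electronic energy between the separate, relaxed molecules of the two sides at ωB97M-V/def2-TZVP//B3LYP-D3(BJ)/def2-SVP in the gas phase: the endo para path, -30.6 kcal/mol, and the exo para path, -30.6 kcal/mol, about the same; the endo meta path, -29.5 kcal/mol, and the exo meta path, -29.5 kcal/mol, about the same. Does the reaction energy go along with the barrier here? Among the four paths, in every pair that differs in both, the lower barrier in electronic energy above the separated molecules at ωB97M-V/def2-TZVP//B3LYP-D3(BJ)/def2-SVP in the gas phase goes with the higher reaction energy between the separate, relaxed molecules of the two sides; in one further pair the barrier differs though the reaction energy does not.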